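I read the drawing before anything else: `FC(F)[CH2:6][C:8][Cl:5]>>FC(F)/[CH:6]=[CH:8]\[Cl:5]`. C8 has two bonds drawn, one to Cl5 and one to C6. C6 carries two hydrogens, H6 among them, and it also carries the difluoromethyl group. The two fluorines sit on the carbon next to C6. On the right, the former H6 sits on C8, and a double bond joins C6 and C8. H6-C8 forms. H6-C6 breaks. C6-C8 rises to a double bond. Cl5 stays on C8.

The step drawn here, read from left to right, is a 1,2-shift of hydrogen in a singlet carbene.

Three things are open for me. How high is the saddle point between these two ends? Does that height stay one number when I change the kind of energy? From which point do I count it?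

I need a height now, so I fix my terms: the level is ωB97M-V/def2-TZVP//B3LYP-D3(BJ)/def2-SVP in the gas phase and the energies are given in electronic energy, unless something else is named; a barrier is counted from the reactant at its lowest located minimum. I start from the bare electronic energy, where the step faces a barrier of 13.6 kcal/mol in electronic energy above the reactant at its lowest located minimum at ωB97M-V/def2-TZVP//B3LYP-D3(BJ)/def2-SVP in the gas phase.

Now I go through the kinds of energy one at a time. I add the zero-point energy, and the step shows a barrier of 11.7 kcal/mol in electronic energy with zero-point energy above the reactant at its lowest located minimum at ωB97M-V/def2-TZVP//B3LYP-D3(BJ)/def2-SVP in the gas phase. Enthalpy is my next stop, with a barrier of 11.5 kcal/mol in enthalpy above the reactant at its lowest located minimum at ωB97M-V/def2-TZVP//B3LYP-D3(BJ)/def2-SVP in the gas phase. Free energy comes next, and here the calculation has a barrier of 11.6 kcal/mol in free energy (harmonic, 1 atm) above the reactant at its lowest located minimum at ωB97M-V/def2-TZVP//B3LYP-D3(BJ)/def2-SVP in the gas phase. I turn to the treatment of the low modes and arrive at a barrier of 11.8 kcal/mol in free energy (low modes after Grimme, 1 atm) above the reactant at its lowest located minimum at ωB97M-V/def2-TZVP//B3LYP-D3(BJ)/def2-SVP in the gas phase.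

One choice remains. A standard state is the reference pressure or concentration at which every species is taken when a free energy is quoted, and for dissolved species it is a fixed concentration. With that reference, the harmonic treatment shows a barrier of 11.6 kcal/mol in free energy (harmonic, 1 M) above the reactant at its lowest located minimum at ωB97M-V/def2-TZVP//B3LYP-D3(BJ)/def2-SVP in the gas phase. The low-mode treatment shows a barrier of 11.8 kcal/mol in free energy (low modes after Grimme, 1 M) above the reactant at its lowest located minimum at ωB97M-V/def2-TZVP//B3LYP-D3(BJ)/def2-SVP in the gas phase.

Now the starting point of the count. This path has its own minimum at its reactant end, and I can count from there too. That zero carries a barrier of 13.6 kcal/mol in electronic energy above the minimum at the reactant end of the path at ωB97M-V/def2-TZVP//B3LYP-D3(BJ)/def2-SVP in the gas phase.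

Where does the step lead? I close on the two ends of the path.

The step has a reaction energy in electronic energy between the minima at the two ends of the path at ωB97M-V/def2-TZVP//B3LYP-D3(BJ)/def2-SVP in the gas phase that comes to -57.9 kcal/mol.

The geometry method has a reaction energy in electronic energy between the minima at the two ends of the path at B3LYP-D3(BJ)/def2-SVP in the gas phase that comes to -60.9 kcal/mol.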